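`CS(=O)(=O)[C:9]([CH:7]=[CH2:6])=[CH2:3].Fc1cccc([CH:1]=[O:8])c1`

Let us stand at the board and look at what we have: a methylsulfonyl group on C9, with C3 and C7 as its neighbours, and a fluorophenyl ring on the aldehyde carbon C1, whose oxygen is O8: `CS(=O)(=O)[C:9]([CH:7]=[CH2:6])=[CH2:3].Fc1cccc([CH:1]=[O:8])c1>>CS(=O)(=O)[C:9]1=[CH:7][CH2:6][O:8][C@H:1](c2cccc(F)c2)[CH2:3]1`. C3 and C6 are the two methylene ends of the diene, and C6 is bonded to C7. Now we follow the bonds in the drawing. Two bonds form, C3-C1 and C6-O8. We also see that C9-C7 rises to a double bond, while C3-C9 and C7-C6 drop to single bonds, and C1-O8 drops to a single bond. The drawn product has a ring of six atoms, and the methylsulfonyl group stays on C9. As drawn, from left to right, this step is a hetero-Diels-Alder reaction of a diene with a heterodienophile.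

What should we have guessed from these structures alone? The forecaster reasoned that a plain aromatic aldehyde was a weak partner for a diene. It thought that the aryl ring and the fluorine offered little extra activation. The forecaster concluded that an uncatalysed addition of this kind was demanding. The barrier was expected to lie well above that of an all-carbon case. For the energy of reaction, the forecaster pictured two pi bonds traded for two new single bonds and a ring. It expected a release of energy smaller than in the all-carbon case because the carbon-oxygen pi bond was strong.

So how high is the climb? We need a convention before we write anything down. What follows is electronic energy at ωB97M-V/def2-TZVP on geometries from B3LYP-D3(BJ)/def2-SVP in the gas phase, with each barrier counted from the separated molecules, wherever nothing else is named. For our saddle point the calculation gives a 23.2 kcal/mol barrier above the separated molecules, in electronic energy at ωB97M-V/def2-TZVP//B3LYP-D3(BJ)/def2-SVP in the gas phase. On the height of the climb, the blind forecast of 28.0 kcal/mol for the barrier in electronic energy above the separated molecules at ωB97M-V/def2-TZVP//B3LYP-D3(BJ)/def2-SVP in the gas phase came out 4.8 kcal/mol too high.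

Let us now write the levels in one column on the board. One set of structures, the saddle point and the minima on both sides as optimised at B3LYP-D3(BJ)/def2-SVP, gives a barrier in electronic energy above the separated molecules in the gas phase of 16.0 kcal/mol at B3LYP-D3(BJ)/def2-SVP, 16.9 kcal/mol at B3LYP-D3(BJ)/6-31G(d), 19.3 kcal/mol at M06-2X/6-31G(d), 20.7 kcal/mol at ωB97X-D/def2-SVP and 23.2 kcal/mol at ωB97M-V/def2-TZVP. We can line each of them up against the level of the geometries. Set against B3LYP-D3(BJ)/def2-SVP, B3LYP-D3(BJ)/6-31G(d)//B3LYP-D3(BJ)/def2-SVP moves the barrier, counted from the separated molecules, by 0.9 kcal/mol: the two values count as about the same; both barriers are in electronic energy in the gas phase. Next on the board, set against B3LYP-D3(BJ)/def2-SVP, M06-2X/6-31G(d)//B3LYP-D3(BJ)/def2-SVP raises the barrier, counted from the separated molecules, by 3.3 kcal/mol; both barriers are in electronic energy in the gas phase. And in the last row, set against B3LYP-D3(BJ)/def2-SVP, ωB97X-D/def2-SVP//B3LYP-D3(BJ)/def2-SVP raises the barrier, counted from the separated molecules, by 4.7 kcal/mol; both barriers are in electronic energy in the gas phase.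

Where does the step lead us? The path ends with a reaction energy of -23.0 kcal/mol between the minima at the two ends of the path, in electronic energy at ωB97M-V/def2-TZVP//B3LYP-D3(BJ)/def2-SVP in the gas phase. The same two minima have a reaction energy of -18.8 kcal/mol between the minima at the two ends of the path, in electronic energy at B3LYP-D3(BJ)/def2-SVP in the gas phase. The two sides as separate molecules have a reaction energy of -28.4 kcal/mol between the separate, relaxed molecules of the two sides, in electronic energy at ωB97M-V/def2-TZVP//B3LYP-D3(BJ)/def2-SVP in the gas phase. The blind forecast of -15.0 kcal/mol for the reaction energy in electronic energy between the separate, relaxed molecules of the two sides at ωB97M-V/def2-TZVP//B3LYP-D3(BJ)/def2-SVP in the gas phase came out 13.4 kcal/mol too high.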